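The forecaster could see the structures and the bonds that change, along with the level and the medium. It could see no number of the calculation.

The step as drawn is `COC(=O)[C:7]#[N+:8][N-:3]C.C[C:4]#[C:6]C=O>>COC(=O)[c:7]1[n:8][n:3](C)[c:4](C)[c:6]1C=O`. The step drawn here, read from left to right, is a 1,3-dipolar cycloaddition of a nitrile imine to an alkyne. Partner A is `C[N-:3][N+:8]#[C:7]C(=O)OC`, which bears N3, C7 and N8, and partner B is `C[C:4]#[C:6]C=O`, which bears C4 and C6.

What must happen between these two molecules? In the drawing, C7-C6 and N3-C4 form and close a five-membered ring that holds C7, N8, N3, C4 and C6. C7 bears the ester group and N3 a methyl group. On the other partner, C4 bears a methyl group and C6 the aldehyde group.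

How high should the climb be? The forecaster reasoned that the ester group would pull electron density from the dipole. It judged that both partners would be electron-poor and that neither frontier-orbital combination would be strongly favoured. That should put the barrier somewhat above that of a nitrile imine adding to a simple alkyne. Nitrile imines were thought to be reactive, which should hold the climb down.

What should the saddle point look like? The forecaster reasoned that the carbon end of the dipole would carry the larger orbital and form the stronger bond, so C7-C6 should be the shorter of the two contacts. The forecaster expected a strongly exothermic step. It concluded that both contacts should still be long and that the transition state should be early, with the ring still open.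

Now the calculation. The path runs in one stage. Energies are given in electronic energy at ωB97M-V/def2-TZVP//B3LYP-D3(BJ)/def2-SVP in the gas phase and a barrier is counted from the separated molecules, unless something else is named.

How high is the climb? The calculation arrives at a barrier that comes to 6.1 kcal/mol above the separated molecules, in electronic energy at ωB97M-V/def2-TZVP//B3LYP-D3(BJ)/def2-SVP in the gas phase. The blind forecast of 13.0 kcal/mol for the barrier in electronic energy above the separated molecules at ωB97M-V/def2-TZVP//B3LYP-D3(BJ)/def2-SVP in the gas phase proved 6.9 kcal/mol too high.

What goes into that climb? Distortion comes at a cost: the electronic distortion energy of partner A at B3LYP-D3(BJ)/def2-SVP in the gas phase, 9.6 kcal/mol, is larger than that of partner B, 7.0 kcal/mol. Against that cost stands an electronic interaction energy of -15.0 kcal/mol between the two distorted partners at the transition state at B3LYP-D3(BJ)/def2-SVP in the gas phase.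

Next come the two contacts at the saddle point. The optimised structure has a single imaginary frequency of 320i cm-1, and of the stretching of the two forming bonds in the imaginary mode, C7-C6 makes up 66%. The carbon-carbon contact appears as C7-C6 measuring 2.27 Å at the transition state. The forecast of 2.25 Å for C7-C6 proved 0.02 Å too short, which counts as a hit. The carbon-nitrogen contact appears as N3-C4 measuring 2.52 Å. The forecast of 2.55 Å for N3-C4 proved 0.03 Å too long, which counts as a hit. In the product ring the same two bonds appear as C7-C6 measuring 1.43 Å at the product end of the path and N3-C4 measuring 1.36 Å.

Bond orders are Wiberg bond orders in the IAO basis and charges are IAO charges, at B3LYP-D3(BJ)/def2-SVP. With that settled, how far have the new bonds come at the saddle point? The structure holds a bond order of 0.22 for C7-C6 at the transition state and a bond order of 0.16 for N3-C4. Within the partners, the calculation shows a bond order of 1.50 for N8-N3, a bond order of 2.06 for C7-N8 and a bond order of 2.47 for C6-C4. C7-C6 has covered 18% of the way to its product bond order, and N3-C4 has covered 13% of the way to its product bond order. The two forming bonds have made 15% of their change in bond order on average. The blind forecast that the transition state would be early holds: the saddle point is early.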